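`C/[N:9]=[CH:2]/[CH:8]=[C:1](/c1cccc([N+](=O)[O-])c1)[CH3:3]>>C[NH:9]/[CH:2]=[CH:8]\[C:1](c1cccc([N+](=O)[O-])c1)=[CH2:3]`

`C/[N:9]=[CH:2]/[CH:8]=[C:1](/c1cccc(C#N)c1)[CH3:3]>>C[NH:9]/[CH:2]=[CH:8]\[C:1](c1cccc(C#N)c1)=[CH2:3]`

The two reactions shown share their class: either one, taken from left to right as drawn, is a [1,5] sigmatropic shift of hydrogen from a methyl group, cis to the imine carbon and facing the lone pair of nitrogen, to the nitrogen of a 1-azadiene, giving a dienamine.

Both reactions are built on the same chain of five atoms, N9, C2, C8, C1 and C3, with a methyl group on N9 and an aryl ring on C1. On the left-hand side of the 3-nitrophenyl member and of the 3-cyanophenyl member stands the imine: N9 is double-bonded to C2, C2 is single-bonded to C8, C8 is double-bonded to C1, and C3 is a methyl carbon on C1 that carries H3. On the right-hand side of each stands the dienamine, with the former H3 on N9 and C3 as a methylene end. For both members, the new bond H3-N9 forms and H3-C3 breaks. C2-N9 drops to a single bond, and C1-C8 drops to a single bond. C8-C2 rises to a double bond, and C3-C1 rises to a double bond.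

The one group that differs is the aryl group on C1: 3-nitrophenyl in the 3-nitrophenyl member, 3-cyanophenyl in the 3-cyanophenyl member. On each side it sits on C1, an atom whose bonds change. The nitro group and the cyano group stand on the ring, two ring bonds from the carbon bonded to C1, further off from the atoms whose bonds change, and at that position on both sides.

The reaction energies compared are electronic ones, from the single level B3LYP-D3(BJ)/def2-SVP; lower means more negative or less positive, and a lower member is named only where the two differ by more than 1.0 kcal/mol; one definition serves both members: right-hand side less left-hand side, taken between the reactant and the product, each at its lowest located minimum; the structures of reactants and products were optimised once, in the gas phase, and both media use them.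

The reaction energies in the gas phase are 2.0 kcal/mol (the 3-nitrophenyl member) and 2.7 kcal/mol (the 3-cyanophenyl member); with a difference of 0.7 kcal/mol no lower member is named.

In a conductor-like polarizable continuum model of toluene, 1.6 kcal/mol is computed as the reaction energy of the 3-nitrophenyl member, 3.1 kcal/mol as that of the 3-cyanophenyl member, so that the 3-nitrophenyl member lies 1.5 kcal/mol lower.

The difference, the 3-cyanophenyl member's reaction energy less the 3-nitrophenyl member's, is what a formal exchange would cost or give: the 3-cyanophenyl member's reaction forwards together with the 3-nitrophenyl member's backwards.

As the medium changes, the 3-nitrophenyl member's reaction energy shifts by -0.4 kcal/mol, the 3-cyanophenyl member's by +0.4 kcal/mol; that takes the difference from +0.7 kcal/mol to +1.5 kcal/mol: a change of 0.8 kcal/mol.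

The count for this class covers 146 pairs built from 120 reactions: this change of medium shifts a reaction energy by 0.4 kcal/mol and the difference within a pair by 0.5 kcal/mol, median sizes; in eight pairs out of ten the difference changes by at most 0.9 kcal/mol; ranking is possible in the gas phase for 95 pairs: in the conductor-like model of toluene the ranking comes out the same in 87, opposite in none, too close to call in 8; this pair is one of the pairs counted for the class.

On a further pair from this class, carry the difference in the gas phase over unchanged; eight times out of ten the difference in the conductor-like model of toluene lies within 0.9 kcal/mol of that; the ranking is kept in 87 of 95 ranked pairs; here the difference is no steadier than a single reaction energy, whose median shift is 0.4 kcal/mol against 0.5 kcal/mol; the accuracy of the continuum model is not what these counts test.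

This pair's own difference changes by 0.8 kcal/mol between the two settings, within the rule's 0.9 kcal/mol; no ranking can be given in the gas phase; in the conductor-like model of toluene the 3-nitrophenyl member is the lower.

How often such an estimate holds was counted on some computed cases of the class; for further cases it may hold less often.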